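The forecaster thought of a nucleophilic end and an electrophilic end on seeing `CC[C:2]#[N+:8][CH2-:5].C[C:3](C)=[CH:6]C(F)(F)F>>CC[C:2]1=[N:8][CH2:5][C:3](C)(C)[C@H:6]1C(F)(F)F`. The step drawn here, read from left to right, is a 1,3-dipolar cycloaddition of a nitrile ylide to an alkene. Partner A is `[CH2-:5][N+:8]#[C:2]CC`, which bears C2, C5 and N8, and partner B is `C[C:3](C)=[CH:6]C(F)(F)F`, which bears C3 and C6. In partner A, C2 carries the ethyl group and is triply bonded to N8, and N8 is joined to the methylene end C5. In partner B, C3 bears two methyl groups and is double-bonded to C6, and C6 bears the trifluoromethyl group. Two bonds form, C2-C6 and C5-C3. The drawn product holds a five-membered ring.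

The forecaster reasoned that C5 should act as the nucleophilic carbon and C2 as the electrophilic one, which is probably mistaken, as the nucleophilic end of a simple nitrile ylide is usually the nitrile carbon, here C2. Taking C5 as the nucleophile, it reasoned that the trifluoromethyl group should polarize the double bond and send C5 onto C3. It reasoned that the two methyl groups on C3 should make that approach costly. The forecaster judged that a reactive dipole should keep the intrinsic barrier down. It reasoned that tying two molecules into one cyclic arrangement should add to the free-energy barrier. The forecaster expected the two forming bonds to differ. It reasoned that C5 should lead, so that C5-C3 should be the shorter partial bond and C2-C6 the longer one. The forecaster concluded that the saddle point should come early, with much of the bonding still undeveloped. It pictured long distances there and only partial pyramidalization at C3 and C6.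

Now for what the calculation gives. What follows is free energy (low modes after Grimme, 1 M) at ωB97X-D/def2-TZVP on geometries from B3LYP-D3(BJ)/def2-SVP in the gas phase, with each barrier counted from the complex of the two partners, wherever nothing else is named. A synthetic chemist asks about the height of the climb before anything else. On the geometries optimised at B3LYP-D3(BJ)/def2-SVP, the saddle point's and those of the minima on both sides, the barrier in free energy (low modes after Grimme, 1 M) above the complex of the two partners in the gas phase comes to 10.2 kcal/mol at B3LYP-D3(BJ)/def2-SVP, 9.9 kcal/mol at B3LYP-D3(BJ)/6-31G(d), 10.8 kcal/mol at B3LYP-D3(BJ)/def2-TZVP, 10.4 kcal/mol at M06-2X/6-311+G(d,p) and 13.0 kcal/mol at ωB97X-D/def2-TZVP. The blind forecast of 16.0 kcal/mol for the barrier in free energy (low modes after Grimme, 1 M) above the complex of the two partners at ωB97X-D/def2-TZVP//B3LYP-D3(BJ)/def2-SVP in the gas phase was 3.0 kcal/mol too high. For the step as a whole, the calculation gives a -60.7 kcal/mol reaction energy at ωB97X-D/def2-TZVP//B3LYP-D3(BJ)/def2-SVP in the gas phase, in free energy (low modes after Grimme, 1 M), between the minima at the two ends of the path. The path has a single stage.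

The next question is how close the reacting carbons have come at the saddle point. The optimised structure has C2-C6 measuring 2.45 Å at the transition state; the forecast of 2.55 Å for C2-C6 was 0.10 Å too long, which counts as a hit. The other new bond appears as C5-C3 measuring 2.51 Å. The forecast of 2.25 Å for C5-C3 was 0.26 Å too short. Side by side, C2-C6 at the transition state, 2.45 Å, is shorter than C5-C3, 2.51 Å. The guess that C5-C3 would be the shorter partial bond did not hold. For comparison, the finished ring has C2-C6 measuring 1.54 Å at the product end of the path and C5-C3 measuring 1.55 Å.

Next come the frontier orbitals of the two molecules. Partner A has the HOMO of partner A at -5.3 eV at B3LYP-D3(BJ)/def2-SVP and the LUMO of partner A at -0.1 eV at B3LYP-D3(BJ)/def2-SVP. Partner B has the HOMO of partner B at -7.5 eV at B3LYP-D3(BJ)/def2-SVP and the LUMO of partner B at -0.6 eV at B3LYP-D3(BJ)/def2-SVP. Setting one against the other, the gap from the HOMO of partner B to the LUMO of partner A at B3LYP-D3(BJ)/def2-SVP, 7.4 eV, is larger than the gap from the HOMO of partner A to the LUMO of partner B at B3LYP-D3(BJ)/def2-SVP, 4.7 eV.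

That leaves the electrons and the bonds themselves. Bond orders are Wiberg bond orders in the IAO basis and charges are IAO charges, at B3LYP-D3(BJ)/def2-SVP. As for charge, partner A has given up 0.16 e of charge at the transition state, and partner B has taken up 0.16 e of charge at the transition state. The saddle point has C2-C6 with a bond order of 0.20 at the transition state and C5-C3 with a bond order of 0.23. Of the bonds already present in the partners, the same structure has C6-C3 with a bond order of 1.60 and C5-N8 with a bond order of 1.42. In terms of progress, the two forming bonds have made 22% of their change in bond order on average. C5-C3 and C2-C6 are about equally far along at the transition state. The blind forecast that the transition state would be early holds: the transition state is early.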